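A: `N([C@H]1C[C@@](CC1)(C(C)C)C(=O)N1C[C@@H:2]2C[C@H]1[CH2:5][N:4]2[C:3](O[C@@H](C)C(F)(F)F)=[O:1])C1CCOCC1` is case A. From the isopropyl group I walk onto the cyclopentane ring, which also bears an amine leading to a tetrahydropyran ring, then through the amide carbonyl into a bridged bicycle. Its second nitrogen, N4, holds C5 and C2 in the cage and C3 outside it, and C3 bears O1 and an oxygen leading to the trifluoroisopropyl group.

B: `[c:11]1([C@@H:6]2CCC[CH2:8][N:7]2[C:9](=[O:10])OC)ccc(cc1)CNc1c(NC(=O)CC#N)c(C)ccn1` is case B. From the cyanoacetamide end I pass the methylpyridine, the amine link and the benzene ring, reach C11, enter a piperidine ring at C6 and step to N7, flanked by C6 and C8. On N7 sits C9, which bears O10 and a methoxy group.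

A: In each the step is a rotation around the carbon-nitrogen bond in a carbamate.

B: Alike at the axis: a carbonyl carbon with its oxygens, attached to a ring nitrogen flanked by a methylene and a methine. Different there: C2 is a bridgehead of the cage, whereas C6 carries the benzene ring, and N7 lies in a single ring.

A: The coordinates and energies come from the neural network potential OrbMol v2.

B: Which atoms trade sides in the first drawing?

A: C5 and C2 of case A trade places: C5 is on the side of O1 in the starting form, C2 in the final form. C3-N4 of case A goes from 1.35 Å in the starting form to 1.41 Å at the top of the barrier and to 1.35 Å in the final form.

B: And the energy?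

A: Barriers start from the starting form, as gas-phase electronic energy.

B: The climb comes to a barrier of 18.4 kcal/mol for case A.

A: A single starting conformer stands behind each barrier.

B: And the two ends?

A: End minus start of case A comes to 0.4 kcal/mol, and the two count as level.

B: OrbMol v2 aims to copy ωB97M-V in def2-TZVPD.

A: Now the piperidine. The side of O10 of case B is held by C6 in the starting form and by C8 in the final form.

B: Does anything else move with it?

A: The group joined through C6-C11 of case B turns as well.

B: A single saddle point was located in each molecule, and others may exist.

A: What happens along the axis?

B: C9-N7 of case B is 1.36 Å in the starting form, 1.42 Å at the top of the barrier and 1.37 Å in the final form. The search ends at a saddle point 12.8 kcal/mol above the start for case B.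

A: Case B passes over a barrier 5.6 kcal/mol lower than that of case A.

B: Counted from the start, the final form of case B is 3.5 kcal/mol higher.

A: The molecules differ in more than the groups beside the axis.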